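`C[CH:8]=[N+:2]=[N-:6].CC(C)(C)[C:5]#[C:9]C`

Exam question: follow this step along its path and state where its transition state lies and how high its barrier is.

The diazo carbon C8 in `C[CH:8]=[N+:2]=[N-:6]` carries a methyl group and a hydrogen and is double-bonded to N2, and N2 in turn is joined to the terminal nitrogen N6. In `CC(C)(C)[C:5]#[C:9]C` the triple bond joins C5, which carries a tert-butyl group, to C9, which carries a methyl group. The reaction as drawn is `C[CH:8]=[N+:2]=[N-:6].CC(C)(C)[C:5]#[C:9]C>>CC(C)(C)[C:5]1=[C:9](C)[N:6]=[N:2][C@H:8]1C`. As drawn, from left to right, this step is a 1,3-dipolar cycloaddition of a diazo compound to an alkyne.

Reading the drawing, C8 is bonded to C5 in the product and N6 is bonded to C9, so a ring closes that holds C5, C9, N6, N2 and C8. Two bonds form, C8-C5 and N6-C9. C8-N2 drops to a single bond, and C8 then carries its methyl group, its hydrogen, N2 and C5. C5-C9 is drawn triple on the left and double on the right; C5 keeps the tert-butyl group and C9 keeps the methyl group. In the ring N2 and N6 stand side by side. No atom is lost: the product holds every atom of both partners. C8 is drawn with a defined configuration in the product.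

To follow the path, energies and bond orders are needed. Unless something else is named, an energy here is an electronic energy at B3LYP-D3(BJ)/def2-SVP in the gas phase and a barrier is counted from the complex of the two partners. By bond order is meant the Wiberg bond order in the IAO basis. The path has a single stage.

Start with the pairs of atoms that must bond, C8 with C5 and N6 with C9: the point at 2% of the stretch of the path in which the bonds change has an electronic energy at B3LYP-D3(BJ)/def2-SVP in the gas phase of 14.6 kcal/mol above the complex of the two partners, with 2.70 Å for C8-C5 (bond order 0.06), 2.60 Å for N6-C9 (0.06).

Where does the transition state lie? The transition state is reached at 32% of the stretch of the path in which the bonds change.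

How far have the two forming bonds come there? Early or late is judged here by the bond orders: on average the two forming bonds have come 25% of their way at the transition state (early under 40%, late over 60%), which makes it early; the place on the way, in per cent of the stretch, is a second measure.

How high does the transition state stand? The calculation gives a barrier of 21.3 kcal/mol in electronic energy above the complex of the two partners at B3LYP-D3(BJ)/def2-SVP in the gas phase, next to a barrier of 22.9 kcal/mol in electronic energy above the complex of the two partners at ωB97M-V/def2-TZVP//B3LYP-D3(BJ)/def2-SVP in the gas phase.

Turn again to C8-C5 and N6-C9: the point at 75% of the stretch of the path in which the bonds change has an electronic energy at B3LYP-D3(BJ)/def2-SVP in the gas phase of 8.2 kcal/mol below the complex of the two partners, with 1.83 Å for C8-C5 (bond order 0.83), 1.81 Å for N6-C9 (0.78).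

The point at 75% of that stretch is not the path's end: its energy stands 38.0 kcal/mol above the minimum at the product end of the path. The step has a reaction energy of -46.2 kcal/mol in electronic energy between the minima at the two ends of the path at B3LYP-D3(BJ)/def2-SVP in the gas phase.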